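The two molecules are `C[N-:9][N+:1]#[C:4]C(F)(F)F` and `CC(=O)[C:6](C)=[CH2:3]`. In the first, C4 carries a trifluoromethyl group and N9 a methyl group, with N1 between them. In the second, C6 carries a methyl and an acetyl group, while C3 is an unsubstituted methylene end.

Which bonds must change? C4-C6 forms and N9-C3 forms, so a ring closes, and the product is `CC(=O)[C@@:6]1(C)[C:4](C(F)(F)F)=[N:1][N:9](C)[CH2:3]1`. The reacting atoms make a ring of five atoms at the transition state, with the acetyl carbonyl group s-cis to the reacting C6-C3 double bond.

How high would one put the barrier from the structures alone? The forecaster reasoned that the trifluoromethyl group would make the first molecule more electrophilic, and it reasoned that this should help only modestly with an acceptor alkene. The forecaster thought that building a quaternary centre at C6 would raise the barrier somewhat. It expected a moderate height for a ring closure of this type.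

What of the reaction energy? The forecaster argued that two pi bonds would be traded for two sigma bonds and a stable ring. It expected this to outweigh the lost delocalisation, so the step should release much energy.

An energy needs its convention: barriers are counted from the separated molecules; unless something else is named they are given in electronic energy, in the gas phase, at ωB97M-V/def2-TZVP//B3LYP-D3(BJ)/def2-SVP. For this saddle point the calculation finds a barrier in electronic energy above the separated molecules at ωB97M-V/def2-TZVP//B3LYP-D3(BJ)/def2-SVP in the gas phase that comes to 7.1 kcal/mol. On the height, the blind forecast of 11.0 kcal/mol for the barrier in electronic energy above the separated molecules at ωB97M-V/def2-TZVP//B3LYP-D3(BJ)/def2-SVP in the gas phase lies 3.9 kcal/mol over the calculated value. The two sides are separated by a reaction energy in electronic energy between the separate, relaxed molecules of the two sides at ωB97M-V/def2-TZVP//B3LYP-D3(BJ)/def2-SVP in the gas phase that comes to -70.2 kcal/mol. The blind forecast of -45.0 kcal/mol for the reaction energy in electronic energy between the separate, relaxed molecules of the two sides at ωB97M-V/def2-TZVP//B3LYP-D3(BJ)/def2-SVP in the gas phase lies 25.2 kcal/mol over the calculated value.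

What does the kind of energy do to the same saddle point? Zero-point energy is the vibrational energy that a molecule keeps even in its lowest vibrational state. Including it leads to a barrier in electronic energy with zero-point energy above the separated molecules at ωB97M-V/def2-TZVP//B3LYP-D3(BJ)/def2-SVP in the gas phase that comes to 8.1 kcal/mol. The enthalpy version is a barrier in enthalpy above the separated molecules at ωB97M-V/def2-TZVP//B3LYP-D3(BJ)/def2-SVP in the gas phase that comes to 7.6 kcal/mol. The harmonic free energy yields a barrier in free energy (harmonic, 1 atm) above the separated molecules at ωB97M-V/def2-TZVP//B3LYP-D3(BJ)/def2-SVP in the gas phase that comes to 22.8 kcal/mol. Treating the low modes differently gives a barrier in free energy (low modes after Grimme, 1 atm) above the separated molecules at ωB97M-V/def2-TZVP//B3LYP-D3(BJ)/def2-SVP in the gas phase that comes to 22.7 kcal/mol. Changing the standard state as well gives a barrier in free energy (low modes after Grimme, 1 M) above the separated molecules at ωB97M-V/def2-TZVP//B3LYP-D3(BJ)/def2-SVP in the gas phase that comes to 20.8 kcal/mol.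

From where is the count started? With the other starting point one obtains a barrier in electronic energy above the complex of the two partners at ωB97M-V/def2-TZVP//B3LYP-D3(BJ)/def2-SVP in the gas phase that comes to 9.3 kcal/mol. The free energy counted from that complex is a barrier in free energy (low modes after Grimme, 1 atm) above the complex of the two partners at ωB97M-V/def2-TZVP//B3LYP-D3(BJ)/def2-SVP in the gas phase that comes to 11.4 kcal/mol.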